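Question: what share of its path has the step `CO[C:3](C)=[CH2:1].C[C:8](=[O:5])[O:9][OH:10]>>CO[C@@:3]1(C)[CH2:1][O:10]1.C[C:8]([OH:5])=[O:9]` covered at its saddle point, and where does that place it among the steps of its class?

Three bonds have to be made, C1-O10, C3-O10 and H10-O5, and two have to be broken, O10-H10 and O10-O9. As drawn, from left to right, this step is an epoxidation of an alkene by a peracid (the Prilezhaev reaction).

Two molecules stand on the left. The alkene is an enol ether, `[CH2:1]=[C:3](C)OC`, with its carbon-carbon double bond between C1 and C3. C1 is a methylene end: it carries two hydrogens and no other group. C3 carries two groups, a methoxy group, bonded through its oxygen, and a methyl group. The peracid is peracetic acid, `C[C:8](=[O:5])[O:9][OH:10]`. Its C8 carries a methyl group, a double bond to O5 and a single bond to O9; O9 is joined to O10, and O10 carries H10. The atoms of the peracid that take part are thus linked in the sequence O5, C8, O9, O10, H10.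

O10 is the atom handed over to the alkene. C1-O10 forms, C3-O10 forms and O10-O9 breaks, while C1-C3 drops to a single bond. The new molecule on the right is the epoxide `CO[C@@:3]1(C)[CH2:1][O:10]1`. The epoxide is a three-membered ring of two carbons and one oxygen. In it C3 bears four different substituents and is drawn with one configuration; its methoxy and methyl groups stand on both sides of the arrow, and C1 keeps its two hydrogens as a ring methylene.

On the peracid side, H10 passes from O10 to O5: O10-H10 breaks and H10-O5 forms. C8-O5 drops to a single bond, and O9-C8 rises to a double bond. The result is acetic acid, `C[C:8](=[O:9])[OH:5]`, in which the former carbonyl oxygen O5 is the hydroxyl oxygen and the former bridging oxygen O9 is the carbonyl oxygen. The methyl group on C8 is untouched. All of these changes belong to the same step.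

Energies are electronic, at B3LYP-D3(BJ)/def2-SVP in the gas phase, counted from the complex of the two partners; how far a bond has come means the share made of its change in Wiberg bond order between the path's two ends. 15.4 kcal/mol is the barrier, -53.8 kcal/mol the reaction energy. The saddle point in numbers: C1-O10 2.02 Å (bond order 0.36), C3-O10 2.42 Å (bond order 0.11), H10-O5 1.67 Å (bond order 0.13), O10-H10 1.00 Å (bond order 0.73) and O10-O9 1.83 Å (bond order 0.52). On the mean the several forming and breaking bonds have come 23% of their way at the saddle point; the 120 steps of its class computed alike show a median of 28%, eight of ten between 23% and 32%: this step lies at the lower edge of that span, within a point of its end. Halved at the median of their reaction energies, -52.6 kcal/mol, these steps show a median of 27% at the saddle points of the more downhill half and of 29% in the other half: in this class the bonds have come less far at the saddle points of the more downhill steps; this step is of the more downhill half. Beside two other classes computed alike, from the most downhill on, each with its median reaction energy and the median of how far the bonds have come at its saddle points: this step's own class, 120 steps: -52.6 kcal/mol, 28%; 251 steps of the kind a [2+2] cycloaddition of two ketenes to a 4-alkylidene beta-lactone (the diketene type): -30.8 kcal/mol, 33%; 284 steps of the kind a four-electron ring opening of a 1-azetine: -6.2 kcal/mol, 46%. On a next step of this step's class allow for 5 points to either side of the class's median: eight of ten or more of its steps lie within that; less far the more downhill that next step is.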